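`CC(C)(C)O[C@H:9]1[CH:1]=[CH:8][CH2:5][S:4]1(=O)=O`

Which bonds have to be made and which broken among C9, C1, C8, C5 and S4? Read them off the drawing: `CC(C)(C)O[C@H:9]1[CH:1]=[CH:8][CH2:5][S:4]1(=O)=O>>CC(C)(C)O/[CH:9]=[CH:1]\[CH:8]=[CH2:5].O=[S:4]=O`. As drawn, from left to right, this step is a cheletropic loss of sulfur dioxide from a 3-sulfolene to a diene.

What do you have on the left? One molecule, a five-membered ring with a sulfur atom in it that bears two oxygens. Going round, S4 is bonded to C9, C9 to C1, C1 to C8 by the ring's double bond, C8 to C5, and C5 back to S4. And on the right? Two separate molecules: an open chain of four carbons running from C9 to C5, and sulfur dioxide, which is S4 with its two oxygens. Now take the bonds. C9-S4 breaks and C5-S4 breaks. You will find no pair of atoms bonded on the right that stood apart on the left. C9-C1 rises to a double bond, C8-C5 rises to a double bond, and C1-C8 drops to a single bond. What sits at the reacting atoms? C9 carries a tert-butoxy group through its oxygen, plus one hydrogen, and on the left it is a stereocentre as drawn. C5 is a methylene carbon in the ring and a methylene end in the diene. C1 and C8 carry one hydrogen each. Across the double bond between C9 and C1 in the diene, the tert-butoxy oxygen and C8 are drawn cis.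

One set of geometries, optimised at B3LYP-D3(BJ)/def2-SVP, serves both levels; the energies are electronic, in the gas phase; a reaction energy is the difference between the separate, relaxed molecules of the two sides. This step's reaction energy is 4.0 kcal/mol at B3LYP-D3(BJ)/def2-SVP and 7.1 kcal/mol at B3LYP-D3(BJ)/def2-TZVP: a shift of +3.1 kcal/mol. Within the class, over 493 counted steps, the median shift is +4.1 kcal/mol, with eight of ten between +2.3 kcal/mol and +5.6 kcal/mol; among those counted, this step lies inside that span. As to a further step of the class, the reaction energy at B3LYP-D3(BJ)/def2-TZVP is estimated as the one at B3LYP-D3(BJ)/def2-SVP plus 4.1 kcal/mol, give or take 1.8 kcal/mol (how far the span above reaches from its median); the margin is on the shift between the two levels alone, not on how accurate either level is. Applied to this step, the rule turns 4.0 kcal/mol into 8.1 kcal/mol (plus 4.1 kcal/mol); the value computed at B3LYP-D3(BJ)/def2-TZVP is 7.1 kcal/mol; 1.0 kcal/mol apart, inside the margin.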